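Phenyl ring on one end, pyridine ring on the other: `c1ccc([C:7]#[N+:2][N-:3][C:8](c2cccnc2)=[O:5])cc1>>c1ccc(-[c:7]2[o:5][c:8](-c3cccnc3)[n:3][n:2]2)cc1`. The step drawn here, read from left to right, is a ring closure of an N-acyl nitrile imine to a 1,3,4-oxadiazole.

Reading the reactant along its chain: C7 carries the phenyl ring and is drawn with a triple bond to N2, N2 has a single bond to N3, N3 has a single bond to C8, and C8 carries a double bond to O5 as well as the pyridine ring. That pyridine ring is attached through a ring carbon two bonds away from its ring nitrogen, and this ring nitrogen lies outside the chain of reacting atoms. The formal charges sit on two neighbouring atoms: plus on N2, minus on N3. The molecule as a whole is neutral. C7 and O5 are the two ends of the chain, and none of the five chain atoms carries a hydrogen. One molecule gives one molecule here, with the same atoms on both sides and no partner.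

The bond that forms is C7-O5, and it joins the two ends of the chain. No bond breaks as drawn. C8-O5 drops to a single bond. C7-N2 goes from the triple bond of the reactant to a double bond once the ring is written with alternating bonds, and in that same drawing N3-C8 rises to a double bond. The product is neutral and holds a new five-membered ring of two carbons, two nitrogens and one oxygen. The phenyl ring stays on C7 and the pyridine ring on C8, now with O5 bridging these two carbons.

Counted from the reactant at its lowest located minimum: electronic energies, gas phase, geometries from B3LYP-D3(BJ)/def2-SVP throughout. 7.8 kcal/mol at B3LYP/def2-SVP, 6.5 kcal/mol at B3LYP-D3(BJ)/def2-SVP: this step's barrier moves by -1.3 kcal/mol between the two. In its class, 44 steps computed alike, the same change comes to -1.2 kcal/mol in the median and to between -1.3 kcal/mol and -0.9 kcal/mol in eight of ten: this step lies at the lower edge of that span. For a next step of this class computed alike: add the class's median to the barrier at B3LYP/def2-SVP and allow for 0.3 kcal/mol: so near the sum came to the barrier at B3LYP-D3(BJ)/def2-SVP in eight of ten or more of these steps. Tried on this step: 6.6 kcal/mol expected, 6.5 kcal/mol found at B3LYP-D3(BJ)/def2-SVP: off by 0.1 kcal/mol, inside the allowance.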